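The bond that forms and the bond that breaks are read from this step: `[Pd+:4](<-[OH:6][B-:5]1(OCCO1)[c:3]1ccc(cc1)F)(<-[P:1](C)(C)C)[c:2]1c(n[nH]c1)C(Nc1cnn(c1C(N1CCCCC1)=O)C)=O>>[Pd:4](<-[OH:6][B:5]1OCCO1)([c:2]1c[nH]nc1C(Nc1c(C(=O)N2CCCCC2)n(C)nc1)=O)([c:3]1ccc(cc1)F)<-[P:1](C)(C)C`. C3 leaves B5 for Pd4. What happens here is an aryl transfer from boron to palladium (a transmetalation). On the metal side, Pd4 carries trimethylphosphine through P1, and the same metal holds O6 and C2 of a pyrazole ring, whose neighbouring ring carbon bears an amide. The neural network potential OrbMol v2 gave energies and coordinates. B5 carries O6, the fluorophenyl ring through C3, and the two oxygens of a ring closed by two methylene groups. C3 already touches Pd4 at the start, though the drawing shows no bond between the two. Only this step of the coupling was computed, starting from the bound boronate.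

The forecaster, who saw only the drawing, took Pd4 as a cationic, square-planar centre with the strong donor C2 opposite O6 and with P1 opposite C3. It reasoned that the ring of Pd4, O6, B5 and C3 was already preorganised, so little reorganisation was needed beyond turning a loose contact with the aryl face into a true sigma bond while B5 relaxed from tetrahedral to trigonal. The para fluorine, it judged, slightly weakened C3 as a nucleophile, yet the negative boronate and the cationic metal gave a strong push and pull, and the electron-poor pyrazole and its amide kept the metal electrophilic. It placed the main cost in stretching C3-B5 and in setting C3 opposite the strongly donating phosphine, and it therefore foresaw a modest barrier. For the end it pictured a neutral diaryl palladium complex with its two carbons cis and the boric ester still weakly held through O6, and the loss of charge separation, together with the return of oxygen donation into boron, made the step clearly downhill in its view. It put the saddle point early to midway, with the forming bond nearly complete and the breaking bond only partly stretched.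

The scale is gas-phase electronic energy, from the starting form. The step requires a climb of 11.3 kcal/mol to the saddle point. One starting conformer lies behind the barrier. On the barrier the forecaster said 9.0 kcal/mol, which is 2.3 kcal/mol too low. The step ends 1.2 kcal/mol below its start, and the end form faces 12.5 kcal/mol for the reverse step. On end minus start the forecaster named -13.0 kcal/mol, which is 11.8 kcal/mol too low. The potential imitates ωB97M-V with def2-TZVPD. At the transition state C3 stands opposite P1, and O6 opposite C2. Before the step Pd4-C3 is 2.34 Å, at the saddle point 2.15 Å, after the step 2.04 Å. The guess for the forming bond at the transition state, 2.18 Å, proved 0.03 Å too long. C3-B5 is 1.64 Å before the step and 2.00 Å in the transition state. The guess for the breaking bond at the transition state, 1.85 Å, lay 0.15 Å too short. At the saddle point the total of the angles between the oxygens at B5 comes to 341°; it is 325° before the step and 360° after the step. Pd4-P1 moves from 2.22 Å before the step to 2.28 Å at the saddle and to 2.36 Å after the step. The angle C2-Pd4-C3 is 107° before the step, 92° in the transition structure and 85° after the step.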